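We begin at the reactant end of the path, where every bond stands as drawn on the left of the board: `CC(C)[C:2]#[N+:1][O-:4].CS[C:9]#[C:6]C>>CS[c:9]1[o:4][n:1][c:2](C(C)C)[c:6]1C`. As drawn, from left to right, this step is a 1,3-dipolar cycloaddition of a nitrile oxide to an alkyne.

Let us read the left side atom by atom. In the nitrile oxide, C2 carries the isopropyl group and is joined by a triple bond to N1, which bears a formal positive charge, and N1 is joined by a single bond to O4, which bears a formal negative charge. In the alkyne, the triple bond runs between C6 and C9, with a methyl group on C6 and a methylthio group on C9. On the right side, O4, N1, C2, C6 and C9 all stand in one ring of five atoms, and each group has stayed on its carbon. N1 stands between C2 and O4 on both sides of the arrow. Two bonds form, C2-C6 and O4-C9. C2-N1 and C6-C9 are triple bonds on the left and bonds of that ring on the right.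

Two conventions go up in the corner of the board. Throughout, energies are given in electronic energy at B3LYP-D3(BJ)/def2-SVP in the gas phase and a barrier is counted from the complex of the two partners, unless something else is named. Also, by bond order is meant the Wiberg bond order in the IAO basis, by charge the IAO charge.

With the drawing and these terms in place, we can ask our way along the path. Where on the path does the transition state lie? The transition state is reached at 21% of the stretch of the path in which the bonds change. And how high does it stand? The climb in the calculation comes out as a barrier of 19.9 kcal/mol above the complex of the two partners, in electronic energy at B3LYP-D3(BJ)/def2-SVP in the gas phase. Beside it we put a barrier of 23.6 kcal/mol above the complex of the two partners, in electronic energy at ωB97M-V/def2-TZVP//B3LYP-D3(BJ)/def2-SVP in the gas phase.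

How far have the two forming bonds come at that saddle point? At the transition state the two forming bonds stand, on average, at 18% of their change in bond order; under 40% counts as early and over 60% as late, so it is early; the per cent of the stretch measures something else, the place on the way.

We look now at the pairs C2, C6 and O4, C9: the point at 24% of the stretch of the path in which the bonds change has an electronic energy at B3LYP-D3(BJ)/def2-SVP in the gas phase of 19.7 kcal/mol above the complex of the two partners, with 2.17 Å for C2-C6 (bond order 0.32), 2.48 Å for O4-C9 (0.18).

Do C2-C6 and O4-C9 change together, or one after the other? Along the path O4-C9 lags behind C2-C6. We mark this on the board for each bond: C2-C6 reaches half of its change at 39% of the stretch of the path in which the bonds change, and O4-C9 reaches half of its change at 62% of that stretch. Along the path the bonds change in one stage.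

We go back once more to C2, C6, O4 and C9: the point at 74% of the stretch of the path in which the bonds change has an electronic energy at B3LYP-D3(BJ)/def2-SVP in the gas phase of 26.1 kcal/mol below the complex of the two partners, with 1.53 Å for C2-C6 (bond order 1.06), 1.89 Å for O4-C9 (0.70).

At 74% of that stretch the path is not yet at its end: the energy there lies 44.2 kcal/mol above the minimum at the product end of the path. For the reaction as a whole, the calculation gives a reaction energy that comes to -70.3 kcal/mol between the minima at the two ends of the path, in electronic energy at B3LYP-D3(BJ)/def2-SVP in the gas phase.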